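`Fc1cccc([C:2]([C:6]2=[C:1]([CH3:4])CCC2)=[O:8])c1>>Fc1cccc(/[C:2](=[C:6]2\CCC[C:1]2=[CH2:4])[OH:8])c1`

`COC[C:2](=[O:8])[C:6]1=[C:1]([CH3:4])CCC1>>COC/[C:2]([OH:8])=[C:6]1\CCC[C:1]1=[CH2:4]`

The two reactions shown share their class: either one, taken from left to right as drawn, is a [1,5] sigmatropic shift of hydrogen from a methyl group, cis to the carbonyl group, to the oxygen of an enone or enal, giving a dienol.

Common to both members: a five-membered carbon ring. The labels run identically in the two reactions, so one account of the bonds covers both. On the left-hand side of each, the ring atoms C1 and C6 are joined by a double bond. C1 bears the methyl carbon C4, which holds H4. C6 bears the carbonyl carbon C2, which is double-bonded to O8. On the right-hand side, O8 carries the former H4, C2 is double-bonded to C6, and C4 is a methylene end double-bonded to C1.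

New on the right: the O8-H4 bond forms. Gone from the left: the C4-H4 bond breaks. C4-C1 rises to a double bond, and so does C6-C2. C1-C6 drops to a single bond, and so does C2-O8.

The one changed group stands on C2. The 3-fluorophenyl member has its aromatic ring there, bonded through a ring carbon, with the fluorine at the meta position. The methoxymethyl member has its methylene carbon there, and that carbon bears the methoxy oxygen. On both sides of each reaction, the group sits directly on C2, an atom whose bonds change. On the left, C2 is the carbonyl carbon; on the right, it is the alkene carbon that carries O8.

Neither the kind of energy nor the medium changes: each number is an electronic reaction energy in the gas phase; the structures of reactants and products were optimised once, at B3LYP-D3(BJ)/def2-SVP, and both levels use them; lower means more negative or less positive, and a lower member is named only where the two differ by more than 1.0 kcal/mol; one definition serves both members: right-hand side less left-hand side, taken between the reactant and the product, each at its lowest located minimum.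

At M06-2X/def2-TZVP, 10.6 kcal/mol is computed as the reaction energy of the 3-fluorophenyl member, 9.6 kcal/mol as that of the methoxymethyl member, 1.0 kcal/mol from each other: no lower member is named.

For the reaction energy at ωB97M-V/def2-TZVP the calculation returns 12.8 kcal/mol for the 3-fluorophenyl member and 11.7 kcal/mol for the methoxymethyl member; the difference comes to 1.1 kcal/mol, and the lower value belongs to the methoxymethyl member.

Run the methoxymethyl member's reaction forwards and the 3-fluorophenyl member's backwards, on paper: the energy of that exchange is the methoxymethyl member's reaction energy less the 3-fluorophenyl member's.

Putting ωB97M-V/def2-TZVP in place of M06-2X/def2-TZVP shifts the 3-fluorophenyl member's reaction energy by +2.2 kcal/mol and the methoxymethyl member's by +2.1 kcal/mol: the difference goes from -1.0 kcal/mol to -1.1 kcal/mol, a change of 0.1 kcal/mol.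

For 148 counted pairs from 120 reactions of the class, by size, reaction energies shift by 1.8 kcal/mol in the median and differences change by 0.2 kcal/mol; eight in ten differences change by no more than 0.4 kcal/mol; for the 87 pairs that can be ranked at M06-2X/def2-TZVP, the ranking at ωB97M-V/def2-TZVP is the same in 75, reversed in none and too close to call in 12; this pair was itself counted for the class.

If a pair is a new one of this class, carry the difference at M06-2X/def2-TZVP over unchanged; eight times out of ten the difference at ωB97M-V/def2-TZVP lies within 0.4 kcal/mol of that; in 75 of the 87 ranked pairs the lower member stays the same; one reaction energy alone shifts by 1.8 kcal/mol in the median, at least double the 0.2 kcal/mol of a difference; what is measured is the change of level, not the error of either level.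

Held against that rule, this pair's difference changes by 0.1 kcal/mol, within the rule's 0.4 kcal/mol; the call is too close at M06-2X/def2-TZVP; at ωB97M-V/def2-TZVP the lower reaction energy belongs to the methoxymethyl member.

How often such an estimate holds was counted on some computed cases of the class; for further cases it may hold less often.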